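The forecaster thought first of a cycloaddition in which a three-atom dipole adds across an alkene. That much can be checked against the drawing. The two reactants are `C#[N+][NH-]` and `C=CCOC`, and the product is `COC[C@H]1C=NNC1`, a ring of five atoms carrying a methoxymethyl group. In labels: `[CH:3]#[N+:8][NH-:5].COC[CH:7]=[CH2:6]>>COC[C@H:7]1[CH:3]=[N:8][NH:5][CH2:6]1`. To fix the names, partner A is `[CH:3]#[N+:8][NH-:5]`, which bears C3, N5 and N8, and partner B is `[CH2:6]=[CH:7]COC`, which bears C6 and C7. Two new bonds are needed. C3-C7 forms between the carbon end of partner A and the substituted alkene carbon, and N5-C6 forms between the nitrogen end and the methylene end of partner B. The methoxymethyl group hangs on C7, with its oxygen one carbon away from the double bond.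

Now the reasoning behind the guesses, kept short. The forecaster reasoned that the unsubstituted dipole is very reactive, so the barrier should be low. It thought that the methoxy group, being one carbon off the double bond, would neither help nor hurt the alkene to any real degree. On the geometry, the forecaster judged the carbon end of the dipole to be the more strongly engaged terminus. It therefore expected the new carbon-carbon bond to be the shorter of the two at the saddle point, and the new nitrogen-carbon bond should be the longer one. For the position along the path, the forecaster argued that a low barrier, a strong release of energy and two still-long forming bonds should go with an early transition state.

On to what the calculation has, geometry to begin with. The reacting atoms C3, N8, N5, C6 and C7 make a ring of five atoms at the saddle point, and the optimised structure there has a single imaginary frequency of 369i cm-1. The carbon-carbon contact comes out as C3-C7 measuring 2.30 Å at the transition state; for reference, the finished ring has C3-C7 measuring 1.52 Å at the product end of the path. On that contact, the blind forecast of 2.25 Å for C3-C7 at the transition state is 0.05 Å shorter than the calculated value and counts as a hit. The other closing contact is N5-C6 measuring 2.40 Å, against N5-C6 measuring 1.47 Å at the product end of the path. The blind forecast of 2.40 Å for N5-C6 at the transition state is exactly the calculated value and counts as a hit.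

Next question for my notes: how far have the bonds come at that point? A word on definitions: the bond orders are of Wiberg's kind, in the IAO basis and the charges are IAO charges, at B3LYP-D3(BJ)/def2-SVP. The two new bonds show up as C3-C7 with a bond order of 0.26 at the transition state and N5-C6 with a bond order of 0.24. Within the partners I note C3-N8 with a bond order of 2.14, C7-C6 with a bond order of 1.68 and N8-N5 with a bond order of 1.46. In terms of progress, on average the two forming bonds stand at 25% of their change in bond order. Also worth keeping: the structure has a synchronicity of 0.95 at the transition state, and along the path the bonds change in one stage. Charge moves between the partners as follows: partner A has given up 0.03 e of charge at the transition state. Where the saddle point sits on the path: the blind forecast that the transition state would be early holds: the transition state is early.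

Finally the energies. Convention, stated once for these notes: what follows is electronic energy at ωB97M-V/def2-TZVP on geometries from B3LYP-D3(BJ)/def2-SVP in the gas phase wherever nothing else is named, with each barrier counted from the separated molecules. The overall step comes with a -67.9 kcal/mol reaction energy in electronic energy between the separate, relaxed molecules of the two sides at ωB97M-V/def2-TZVP//B3LYP-D3(BJ)/def2-SVP in the gas phase. For the split of the climb into what each partner pays and what they get back, the 11.4 kcal/mol of electronic energy to distort partner A, the 4.9 kcal/mol of electronic energy to distort partner B and the electronic interaction energy of -12.7 kcal/mol between them add up to the barrier of 3.6 kcal/mol in electronic energy above the separated molecules at B3LYP-D3(BJ)/def2-SVP in the gas phase. Between the two partners, the electronic distortion energy of partner A at B3LYP-D3(BJ)/def2-SVP in the gas phase, 11.4 kcal/mol, is larger than that of partner B, 4.9 kcal/mol. The number I actually want to remember for the height is a 6.7 kcal/mol barrier in electronic energy above the separated molecules at ωB97M-V/def2-TZVP//B3LYP-D3(BJ)/def2-SVP in the gas phase. Set against this height, the blind forecast of 9.5 kcal/mol for the barrier in electronic energy above the separated molecules at ωB97M-V/def2-TZVP//B3LYP-D3(BJ)/def2-SVP in the gas phase lies 2.8 kcal/mol over the calculated value.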